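The ring of atoms in which the bonds change exists at the saddle point of this step, and it has to be traced from the open-chain structures on either side: `CC(C)(C)O[C@@H:5]([CH2:4][CH:8]=[CH2:3])[CH:6]=[CH2:1]>>CC(C)(C)O/[CH:5]=[CH:6]\[CH2:1][CH2:3][CH:8]=[CH2:4]`. The step drawn here, read from left to right, is a Cope rearrangement.

At the saddle point the ring has six atoms and the boat shape. Going round it, the atoms are C1, C6, C5, C4, C8 and C3, and the ring closes between C3 and C1.

On the left stands a six-carbon chain with a double bond at each end, read from C1 through C6, C5, C4 and C8 to C3. C1 and C6 make up one double bond, a vinyl group on C5. C8 and C3 make up the other, and C4 is the methylene group that links it to C5. C5 is the one carbon of the chain with a substituent: it bears a tert-butoxy group through oxygen, along with one hydrogen, and it is drawn as a stereocentre. That oxygen is the one heteroatom in the molecule. The oxygen and the tert-butyl group stand outside the ring of reacting atoms.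

On the right stands a chain of the same six carbons in a new sequence: C5, C6, C1, C3, C8, C4. The tert-butoxy group is still on C5, and C5 now carries a double bond to C6, so the oxygen sits on an alkene carbon and the product is an enol ether. That double bond is drawn with the oxygen and the carbon chain on the same side. The other end of the chain is a plain terminal alkene, C8 and C4.

One bond forms: C3-C1 is a new bond between the two methylene ends of the old double bonds. One bond breaks: C4-C5, between the methylene carbon and the carbon with the oxygen, is lost. The other four bonds of the ring change their order. C5-C6 rises to a double bond, and so does C8-C4. C3-C8 drops to a single bond, and so does C6-C1.

Among the reacting atoms, C5 alone bears a group other than hydrogen. C6 and C8 each carry one hydrogen, while C1, C3 and C4 each carry two.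

A bond's progress is the share made of its change in Wiberg bond order from end to end of the path; the energies, electronic, in the gas phase, at B3LYP-D3(BJ)/def2-SVP, count from the minimum at the reactant end of the path. The barrier comes to 37.0 kcal/mol, the reaction energy to -4.3 kcal/mol. The saddle point has C3-C1 at 2.36 Å (bond order 0.32) and C4-C5 at 2.28 Å (bond order 0.36). The 509 steps of its class, computed alike, have a median of 49% for how far the two forming and breaking bonds have come at the saddle point, and eight of ten lie between 47% and 53%; here it is 47% on the mean: this step lies at the lower edge of that span, within a point of its end. Up to a reaction energy of -2.0 kcal/mol, their median, these steps make up the half with the lower reaction energies, with saddle points at a median of 48%; the other half at 50%: in this class the bonds have come less far at the saddle points of the steps with the lower reaction energies; this step is of the half with the lower reaction energies. Its class beside two others computed alike, in the order of their median reaction energies; each gives that median and the median of how far the bonds have come at the saddle points: a Diels-Alder reaction with an alkyne as the dienophile, 78 steps: -54.9 kcal/mol, 29%; a hetero-Diels-Alder reaction of a heterodiene with an alkene, 165 steps: -29.0 kcal/mol, 35%; this step's class, 509 steps: -2.0 kcal/mol, 49%. A next step of this step's class has 4 points to allow for around the class's median: eight of ten or more of its steps keep within that; less far the lower that next step's reaction energy. For steps of this kind the more reliable ωB97M-V/def2-TZVP puts the barrier about 7 kcal/mol higher than B3LYP-D3(BJ)/def2-SVP does, which would make it about 44 kcal/mol for this step.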